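`O=c1o[cH:2][c:8](-c2ccccc2)[cH:6][cH:7]1.CC(=O)[C:1]#[CH:9]`

The bonds to make are C7-C9 and C2-C1, nothing has to break, and the step as drawn is `O=c1o[cH:2][c:8](-c2ccccc2)[cH:6][cH:7]1.CC(=O)[C:1]#[CH:9]>>CC(=O)[C:1]1=[CH:9][C@H:7]2C(=O)O[C@@H:2]1[C:8](c1ccccc1)=[CH:6]2`. The step drawn here, read from left to right, is a Diels-Alder reaction of a 2-pyrone with an alkyne. The pyrone is a ring of carbons and one oxygen, with an exocyclic carbonyl on the carbon next to that oxygen. Going round from the ring oxygen, away from the carbonyl: C2 carries a hydrogen, C8 carries the phenyl group, C6 and C7 each carry a hydrogen, and C7 is bonded to the carbonyl carbon. The alkyne has a hydrogen on its terminal carbon, C9, and an acetyl group on C1. The hydrogen-bearing alkyne end bonds to the ring carbon beside the carbonyl, and the acetyl-bearing end bonds to the ring carbon beside the ring oxygen. C6-C8 rises to a double bond. C7-C6 drops to a single bond, and C8-C2 drops to a single bond. C9-C1, a triple bond in the alkyne, is a double bond in the product. The product is a bicyclic lactone with C2 and C7 as bridgeheads, each a stereocentre with one hydrogen, joined by three two-atom bridges: C9-C1 with the acetyl group on C1, C6-C8 with the phenyl group on C8, and the ring oxygen with the carbonyl carbon. Every structure stays as optimised in the gas phase; a solvent model changes the energy alone; one level serves throughout, B3LYP-D3(BJ)/def2-SVP, and the energies are electronic; every barrier is taken from the separated molecules. This step's barrier is 13.5 kcal/mol in the gas phase and 13.8 kcal/mol in a conductor-like polarizable continuum model of toluene; that makes a shift of +0.3 kcal/mol. Across the 389 steps counted in this class, the shift of the barrier has +0.7 kcal/mol as its median and +0.3 kcal/mol to +1.2 kcal/mol as the span of eight in ten; this step, itself counted, lies at the lower edge of that span. Where a further step of this class comes in, the barrier in the gas phase plus 0.7 kcal/mol serves as the estimate of the one in the conductor-like model of toluene, plus or minus 0.5 kcal/mol (so far does the span reach from its median); what the margin covers is the shift's spread among the counted steps, not a model's error; more than half of the median shift is margin here (0.5 kcal/mol of 0.7 kcal/mol): the direction carries to a further step, the size much less so. This step's barrier by the rule is 13.5 kcal/mol plus 0.7 kcal/mol, which is 14.2 kcal/mol, beside 13.8 kcal/mol computed in the conductor-like model of toluene; the gap, 0.4 kcal/mol, lies inside the margin; without the 0.7 kcal/mol of the rule the gap is 0.3 kcal/mol, the smaller of the two: here the 0.7 kcal/mol takes the estimate further off.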